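Let us start at the board with the drawing, and with what sits around the atoms that will react. Here is the propanoyl member as a reaction: `CCC(=O)c1cc(C)[c:1]([N:8]=[N+:5]=[N-:3])[n:4]c1>>CCC(=O)c1cc(C)[c:1]2[n:4](c1)[n:3][n:5][n:8]2`. On the left we have a pyridine ring with an azide chain on C1: N8 is bonded to C1, N5 stands in the middle of the chain, and N3 stands at its end. The ring nitrogen N4 is bonded directly to C1. On the other side of C1, the neighbouring ring carbon bears a methyl group, and that methyl group appears in all four members. The new bond as drawn is N4-N3, which brings the end of the chain back onto the ring nitrogen. No bond is marked as breaking. On the right, the drawn product has a five-membered ring of four nitrogens and one carbon, fused to the six-membered ring.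

What differs from member to member? One group on one ring carbon, the carbon that bears the propanoyl group here. If we walk around the ring, this carbon stands meta to N4 and para to C1. The other three reactants are `CCc1cnc(N=[N+]=[N-])c(C)c1`, `CC(=O)c1cnc(N=[N+]=[N-])c(C)c1` and `CCOc1cnc(N=[N+]=[N-])c(C)c1`, with an ethyl, an acetyl and an ethoxy group at that same carbon. We can sort the four as drawn. In the propanoyl and acetyl members, a carbonyl carbon is bonded straight to the ring, and the two groups differ by one methylene unit beyond the carbonyl. In the ethyl member, the ring bears a saturated carbon, and in the ethoxy member, it bears an oxygen.

What should a group at that position do to the ring closure? The forecaster pictured the step as a nucleophilic attack of N4 on N3. It reasoned that the barrier would depend mainly on how electron-rich N4 would be. Groups that push density into the ring should lower the barrier, and groups that pull density out should raise it. The forecaster judged that the ethyl group would leave N4 the richest and would give the lowest barrier. The forecaster reasoned that inductive pull through oxygen would outweigh donation from a position meta to N4, and that ethoxy would sit a little above ethyl. The forecaster expected that both acyl groups would drain density from the ring and from N4, and that they would give the highest barriers. It reasoned that the extra carbon of propanoyl would soften the pull slightly, and that propanoyl would lie marginally below acetyl.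

Now let us put energies on the board, with our convention stated at the outset: the level is ωB97M-V/def2-TZVP//B3LYP-D3(BJ)/def2-SVP in the gas phase, the energies are given in electronic energy and a barrier is counted from the reactant at its lowest located minimum, unless something else is named. The blind forecast that the barriers would rise in the order the ethyl member, the ethoxy member, the propanoyl member and the acetyl member does not hold: in rising order of the barrier in electronic energy above the reactant at its lowest located minimum at ωB97M-V/def2-TZVP//B3LYP-D3(BJ)/def2-SVP in the gas phase: the ethyl member, 19.3 kcal/mol, and the acetyl member, 19.7 kcal/mol, and the propanoyl member, 19.7 kcal/mol, about the same; the ethoxy member, 20.8 kcal/mol. The four values leave us with a range of 1.5 kcal/mol between the lowest and the highest value of the barrier in electronic energy above the reactant at its lowest located minimum at ωB97M-V/def2-TZVP//B3LYP-D3(BJ)/def2-SVP in the gas phase in the series.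

Which other quantity changes from member to member along with the barrier? We take one at a time, beginning with the energy between each azide and its fused product. In rising order of the reaction energy in electronic energy between the reactant and the product, each at its lowest located minimum at ωB97M-V/def2-TZVP//B3LYP-D3(BJ)/def2-SVP in the gas phase: the ethoxy member, -6.7 kcal/mol, and the ethyl member, -6.5 kcal/mol, about the same; the propanoyl member, -4.8 kcal/mol, and the acetyl member, -4.7 kcal/mol, about the same.

Now we look at the saddle points themselves, and at the distance between the two nitrogens that are joining. The calculation has N4-N3 at 1.99 Å at the transition state of the propanoyl member and N4-N3 at 2.00 Å at the transition state of the ethyl member. Beside these stand N4-N3 at 1.99 Å at the transition state of the acetyl member and N4-N3 at 1.99 Å at the transition state of the ethoxy member.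

A distance is one measure, and a bond order is another. Bond orders are Wiberg bond orders in the IAO basis, at B3LYP-D3(BJ)/def2-SVP. Beside the new bond, C1-N8 gains double-bond character. Let us stay with the new bond, though, and ask how far along it has come at the saddle point. N4-N3 has covered 36% of the way to its product bond order at the transition state of the propanoyl member, and N4-N3 has covered 36% of the way to its product bond order at the transition state of the ethyl member. For the remaining pair, N4-N3 has covered 36% of the way to its product bond order at the transition state of the acetyl member, and N4-N3 has covered 36% of the way to its product bond order at the transition state of the ethoxy member. Placed on the path, the transition state is early in all four members.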